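A: Start with what is drawn. The 4-methoxyphenyl member starts from `C/[N:5]=[C:6](\C)[O:4][C:1](=O)c1ccc(OC)cc1` and the cyclopropyl member from `C/[N:5]=[C:6](\C)[O:4][C:1](=O)C1CC1`. In each, C1 is a carbonyl carbon joined to O4, and O4 is joined to C6, which carries a methyl group and a double bond to N5. N5 bears a methyl group of its own.

B: And what has to happen to those atoms?

A: N5-C1 forms and O4-C1 breaks. C6-O4 rises to a double bond and C6-N5 drops to a single bond. The acyl group on O4 moves to N5.

B: Where does the change between the two members sit?

A: On C1 itself. The 4-methoxyphenyl group or the cyclopropyl group is bonded directly to the atom at which N5-C1 forms and O4-C1 breaks.

B: What would one expect from the structures alone?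

A: The forecaster reasoned that the question was how each group would affect C1 as that carbon went from trigonal toward tetrahedral. It reasoned that the 4-methoxyphenyl group would feed electron density through the ring into the carbonyl and would stabilise the planar reactant. It expected much of that stabilisation to be forfeited at the transition state. The forecaster thought that the cyclopropyl group would donate through its bent ring bonds more weakly and would give up less at the transition state. The forecaster expected the cyclopropyl member to have the lower barrier and guessed a figure for the gap. Barriers are counted from the reactant at its lowest located minimum; unless something else is named they are given in electronic energy, in the gas phase, at ωB97M-V/def2-TZVP//B3LYP-D3(BJ)/def2-SVP. On the order of the two members in the calculation, the blind forecast that the cyclopropyl member would have the lower barrier holds: the barrier in electronic energy above the reactant at its lowest located minimum at ωB97M-V/def2-TZVP//B3LYP-D3(BJ)/def2-SVP in the gas phase for the cyclopropyl member, 20.8 kcal/mol, is lower than that for the 4-methoxyphenyl member, 23.0 kcal/mol.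

B: How far apart do they stand?

A: In the calculation, the barrier in electronic energy above the reactant at its lowest located minimum at ωB97M-V/def2-TZVP//B3LYP-D3(BJ)/def2-SVP in the gas phase of the cyclopropyl member lies 2.2 kcal/mol below that of the 4-methoxyphenyl member. As to the size of that gap, the blind forecast of 2.0 kcal/mol for the gap by which the cyclopropyl member would lie below the other, both barriers taken in electronic energy above the reactant at its lowest located minimum at ωB97M-V/def2-TZVP//B3LYP-D3(BJ)/def2-SVP in the gas phase, came out 0.2 kcal/mol too small, which counts as a hit.

B: Both the forming and the breaking bond sit on C1, where the group was changed. How long are they at each transition state?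

A: The saddle point of the 4-methoxyphenyl member has 1.89 Å for N5-C1 and 1.77 Å for O4-C1 at the transition state of the 4-methoxyphenyl member, and the saddle point of the cyclopropyl member has 1.88 Å for N5-C1 and 1.73 Å for O4-C1 at the transition state of the cyclopropyl member.

B: Take the breaking bond on its own. What separates the two members at O4-C1?

A: O4-C1 at the transition state of the 4-methoxyphenyl member, 1.77 Å, is longer than that bond at the transition state of the cyclopropyl member, 1.73 Å.

B: What else can be set side by side at the two saddle points?

A: Bond orders are Wiberg bond orders in the IAO basis, at B3LYP-D3(BJ)/def2-SVP. On that scale, the two members are about the same in the N5-C1 distance, the share of its change in bond order that N5-C1 has made and the share of its change in bond order that O4-C1 has made, all at the transition state. As for the position on the path, the transition state is central in both members.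

B: Where does the step end?

A: The products are `COc1ccc([C:1](=O)[N:5](C)[C:6](C)=[O:4])cc1` and `C[C:6](=[O:4])[N:5](C)[C:1](=O)C1CC1`, each with N5 bonded to both C1 and C6, and with O4 as a carbonyl oxygen on C6. The reaction energy in electronic energy between the separate, relaxed molecules of the two sides at ωB97M-V/def2-TZVP//B3LYP-D3(BJ)/def2-SVP in the gas phase for the cyclopropyl member, -15.9 kcal/mol, is lower than that for the 4-methoxyphenyl member, -14.4 kcal/mol.

B: What do the barriers come to with the method that gave the geometries?

A: Computed that way, the barrier in electronic energy above the reactant at its lowest located minimum at B3LYP-D3(BJ)/def2-SVP in the gas phase for the 4-methoxyphenyl member, 21.9 kcal/mol, is higher than that for the cyclopropyl member, 19.5 kcal/mol.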